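On seeing `C[CH2:1]/[CH:5]=[CH:7]\[CH:8]=[CH:9]/[C:6](c1ccccc1)=[CH2:2]>>C/[CH:1]=[CH:5]/[CH:7]=[CH:8]\[CH:9]=[C:6](\c1ccccc1)[CH3:2]`, the eye goes at once to the hydrogen H1, which sits on C1 on the left of the arrow and on C2 on the right. The step drawn here, read from left to right, is a [1,7]-sigmatropic hydrogen shift. The chain that links the two ends runs through C1, C5, C7, C8, C9, C6 and C2. C1 carries a methyl group, C6 carries a phenyl ring, and C2 is a methylene end. H1-C1 breaks and H1-C2 forms. On the left, C5-C7, C8-C9 and C6-C2 are drawn as double bonds. On the right, C1-C5, C7-C8 and C9-C6 are drawn as double bonds, and the three others are drawn single.

The forecaster reasoned that the hydrogen must cross the chain from one face to the other. It pictured the flexible chain folding into a helical loop that brings C1 and C2 near each other. The forecaster thought that this helical reach should make the shift comparatively facile. The forecaster reasoned that the phenyl group should lower the barrier slightly and that the methyl group should ease the loss of the hydrogen. The forecaster judged the two end carbons similar in character and expected the step to be mildly exothermic. A central transition state should result from these two points. The hydrogen was expected to sit a little closer to the carbon it leaves than to the carbon it reaches. Both bonds to it should be stretched beyond a normal carbon-hydrogen distance.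

The structures have now said what they can, and the calculation comes next. Energies are given in free energy (low modes after Grimme, 1 atm) at ωB97M-V/def2-TZVP//B3LYP-D3(BJ)/def2-SVP in the gas phase, unless something else is named, and a barrier is counted from the reactant at its lowest located minimum. By bond order is meant the Wiberg bond order in the IAO basis, by charge the IAO charge, at B3LYP-D3(BJ)/def2-SVP. For the balance between the two sides, the calculation has a -6.2 kcal/mol reaction energy in free energy (low modes after Grimme, 1 atm) between the separate, relaxed molecules of the two sides at ωB97M-V/def2-TZVP//B3LYP-D3(BJ)/def2-SVP in the gas phase. The climb to the saddle point comes out as a barrier in free energy (low modes after Grimme, 1 atm) above the reactant at its lowest located minimum at ωB97M-V/def2-TZVP//B3LYP-D3(BJ)/def2-SVP in the gas phase that comes to 22.2 kcal/mol. The blind forecast of 24.0 kcal/mol for the barrier in free energy (low modes after Grimme, 1 atm) above the reactant at its lowest located minimum at ωB97M-V/def2-TZVP//B3LYP-D3(BJ)/def2-SVP in the gas phase was 1.8 kcal/mol too high, which counts as a hit.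

That saddle point has a single imaginary frequency of 1435i cm-1, and the path has a single stage. Of the stretching of the two forming and breaking bonds in the imaginary mode, H1-C2 makes up 51%. Turning to the bond that breaks, the optimised structure starts from an H1-C1 distance of 1.11 Å at the reactant end of the path. The saddle point itself has an H1-C1 distance of 1.35 Å at the transition state. The forecast of 1.40 Å for H1-C1 was 0.05 Å too long, which counts as a hit. On the receiving carbon, the computed geometry has an H1-C2 distance of 1.38 Å. The forecast of 1.44 Å for H1-C2 was 0.06 Å too long, which counts as a hit. Next comes an H1-C2 distance of 1.10 Å at the product end of the path.

The charges can be read atom by atom along the same stretch of the path. The migrating hydrogen carries 0.13 e on H1 at the reactant end of the path, against 0.15 e on H1 at the transition state. The carbon it leaves has -0.23 e on C1 at the reactant end of the path, against -0.17 e on C1 at the transition state. The carbon it reaches has -0.29 e on C2 at the reactant end of the path, against -0.33 e on C2 at the transition state.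

The bonds of the chain can be read in the same way. The bonds drawn double on the right stand at a bond order of 1.31 for C1-C5, a bond order of 1.38 for C7-C8 and a bond order of 1.36 for C9-C6. The bonds drawn double on the left stand at a bond order of 1.48 for C5-C7, a bond order of 1.46 for C8-C9 and a bond order of 1.35 for C6-C2. The two bonds to the hydrogen show a bond order of 0.47 for H1-C1 and a bond order of 0.44 for H1-C2. How far have these two come? H1-C1 has covered 50% of the way to its product bond order, and H1-C2 has covered 46% of the way to its product bond order. On average the two forming and breaking bonds stand at 48% of their change in bond order. The blind forecast that the transition state would be central holds: this is a central transition state.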